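Exam question: follow the step `Cl[C:9]#[N+:6][N-:3]c1ccccc1.CC[C:4](C)=[CH2:8]>>CC[C@@:4]1(C)[N:3](c2ccccc2)[N:6]=[C:9](Cl)[CH2:8]1` from left to right and say how high its barrier stands.

The ring of atoms in which the bonds change has five members: C9, N6 and N3 from one partner, C4 and C8 from the other. One partner is `Cl[C:9]#[N+:6][N-:3]c1ccccc1`, a chain in which C9 carries the chlorine and is drawn with a triple bond to N6. N6 bears the positive formal charge. N3, joined to N6, bears the negative formal charge and the phenyl group. The other partner is `[CH2:8]=[C:4](C)CC`, in which C4 carries a methyl and an ethyl group and is doubly bonded to C8, a methylene end. On the right stands `CC[C@:4]1(C)[CH2:8][C:9](Cl)=[N:6][N:3]1c1ccccc1`. Two bonds form, C9-C8 and N3-C4, and they close the ring. C8-C4 drops to a single bond. C9-N6 is drawn double in the ring, with the chlorine still on C9. N3 keeps the phenyl group and now has three bonds, to the phenyl ring, N6 and C4, and neither nitrogen bears a formal charge. C4 carries the methyl group, the ethyl group, N3 and C8, and it is a stereocentre as drawn.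

The step drawn here, read from left to right, is a 1,3-dipolar cycloaddition of a nitrile imine to an alkene.

Throughout, energies are given in electronic energy at B3LYP-D3(BJ)/def2-SVP in the gas phase and a barrier is counted from the complex of the two partners, unless something else is named. Likewise, bond orders are Wiberg bond orders in the IAO basis and charges are IAO charges.

The atoms to watch on the path are C9 and C8 on one side, N3 and C4 on the other. 1% into the stretch of the path in which the bonds change, the electronic energy at B3LYP-D3(BJ)/def2-SVP in the gas phase stands at 3.7 kcal/mol above the complex of the two partners; C9-C8 is 2.72 Å long (bond order 0.06), N3-C4 is 2.91 Å long (0.04).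

Where does the transition state lie? The transition state is reached at 25% of the stretch of the path in which the bonds change. Judged by how far the bond changes have come at the transition state, 15% on average (under 40% early, over 60% late), the transition state is early; the per cent of the stretch says where it lies on the way, which is another measure.

How high is the barrier? The calculation gives a 4.9 kcal/mol barrier in electronic energy above the complex of the two partners at B3LYP-D3(BJ)/def2-SVP in the gas phase. Right beside it stands an 8.2 kcal/mol barrier in electronic energy above the complex of the two partners at ωB97M-V/def2-TZVP//B3LYP-D3(BJ)/def2-SVP in the gas phase. The path runs in two stages through a single transition state, with no minimum between them.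

Beyond the transition state, what lengths and bond orders do C9-C8 and N3-C4 show? 75% into the stretch of the path in which the bonds change, the electronic energy at B3LYP-D3(BJ)/def2-SVP in the gas phase stands at 28.0 kcal/mol below the complex of the two partners; C9-C8 is 1.58 Å long (bond order 0.95), N3-C4 is 2.08 Å long (0.61). The path goes on beyond the point at 75% of that stretch: the energy there is still 33.5 kcal/mol above the minimum at the product end of the path. For the whole step the calculation finds a -61.5 kcal/mol reaction energy in electronic energy between the minima at the two ends of the path at B3LYP-D3(BJ)/def2-SVP in the gas phase.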